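`C[C@:9]12C[C@H](C(N)=O)[C@H:6]([N:3]=[N:4]1)[N:1]=[N:5]2`

Notes on this cage, so I can find my way back into it later. C9 carries a methyl group, and its other three bonds go to a ring methylene, N4 and N5. C6 carries a hydrogen, and its other three bonds go to N1, N3 and the ring carbon with the amide group. The methyl group therefore sits directly on a reacting carbon, and the amide group sits one atom away from the other one. The methylene and the amide-bearing carbon are bonded to each other. That gives a two-carbon arm between C9 and C6. Three bridges link C9 and C6: this carbon arm, the N3-N4 unit and the N5-N1 unit. N3 and N4 are joined by a double bond, and so are N5 and N1. None of these four nitrogens carries a substituent. Each is bonded only to its partner nitrogen and to one bridgehead carbon.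

The reaction as drawn: `C[C@:9]12C[C@H](C(N)=O)[C@H:6]([N:3]=[N:4]1)[N:1]=[N:5]2>>C[C:9]1=[N:4][N:3]=[CH:6][C@@H](C(N)=O)C1.[N:1]#[N:5]`.

The step drawn here, read from left to right, is a retro-Diels-Alder loss of dinitrogen from the bicyclic adduct of an azine and an alkene.

Reading the two sides against each other: C9-N5 and N1-C6 break, and N5-N1 rises to a triple bond in the dinitrogen that leaves. C9-N4 and C6-N3 each rise to a double bond, while N3-N4 drops to a single bond. The carbon arm appears on neither list of changing bonds, and the remaining product is a ring of six atoms.

From the structures alone, the forecaster expected the two bridgeheads to behave differently. The forecaster reasoned that stretching a bond to the more substituted carbon should be easier, because radical or cationic character would be better stabilized there. With the methyl group on C9, C9-N5 was expected to lengthen ahead of N1-C6, and the second bond was expected to catch up before the product. The forecaster judged this lag to be moderate, so the path should run in one stage with no shoulder and no hidden intermediate.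

The forecaster expected a large driving force from the strong dinitrogen triple bond. A strongly exothermic step should put the transition state somewhat before the midpoint, and the need to break two bonds should keep it from being very early. The forecaster concluded that the transition state would be central. For the height, the forecaster reasoned from bicyclic azo compounds of this size, and it assumed that the second azo bridge would help the electronic reorganization.

Now the path itself. For everything below, the level is B3LYP-D3(BJ)/def2-SVP in the gas phase and the energies are given in electronic energy, unless something else is named; a barrier is counted from the minimum at the reactant end of the path. For the changing bonds, bond orders are Wiberg bond orders in the IAO basis. The things to watch are the lengths and bond orders of the two bonds that break, C9-N5 and N1-C6, with the energy alongside them.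

At 2% of the stretch of the path in which the bonds change the electronic energy at B3LYP-D3(BJ)/def2-SVP in the gas phase is 1.7 kcal/mol above the minimum at the reactant end of the path, with C9-N5 at 1.54 Å (bond order 0.89), N1-C6 at 1.53 Å (0.92).

Next question: where along this stretch does the saddle point sit, and what do the two bonds look like there?

The transition state lies at 30% of the stretch of the path in which the bonds change. At 30% of the stretch of the path in which the bonds change the electronic energy at B3LYP-D3(BJ)/def2-SVP in the gas phase is 9.4 kcal/mol above the minimum at the reactant end of the path, with C9-N5 at 1.82 Å (bond order 0.55), N1-C6 at 1.79 Å (0.58). As for the placing of the saddle point, the blind forecast that the transition state would be central holds: judged by how far the bond changes have come, the transition state is central.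

How high is it? In the calculation, the climb to that saddle point comes out as a barrier in electronic energy above the minimum at the reactant end of the path at B3LYP-D3(BJ)/def2-SVP in the gas phase that comes to 9.4 kcal/mol. Beside it stands a barrier in electronic energy above the minimum at the reactant end of the path at ωB97M-V/def2-TZVP//B3LYP-D3(BJ)/def2-SVP in the gas phase that comes to 12.4 kcal/mol. The height: the blind forecast of 32.0 kcal/mol for the barrier in electronic energy above the minimum at the reactant end of the path at B3LYP-D3(BJ)/def2-SVP in the gas phase lies 22.6 kcal/mol over the calculated value.

Do C9-N5 and N1-C6 change one after the other? At the transition state, C9-N5 and N1-C6 are about equally far along. C9-N5 reaches half of its change at 34% of the stretch of the path in which the bonds change, and N1-C6 reaches half of its change at 36% of that stretch. On the sequence, the blind forecast that C9-N5 would change before N1-C6 along the path does not hold: along the path C9-N5 and N1-C6 change together.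

Past the saddle point, look again at the same two bonds and at the energy.

At 75% of the stretch of the path in which the bonds change the electronic energy at B3LYP-D3(BJ)/def2-SVP in the gas phase is 10.7 kcal/mol below the minimum at the reactant end of the path, with C9-N5 at 2.26 Å (bond order 0.11), N1-C6 at 2.24 Å (0.12).

The point at 75% of that stretch is not the path's end: its energy stands 25.1 kcal/mol above the minimum at the product end of the path. The whole step has a reaction energy in electronic energy between the minima at the two ends of the path at B3LYP-D3(BJ)/def2-SVP in the gas phase that comes to -35.8 kcal/mol.

The blind forecast that the path would run in one stage holds: the path has a single stage.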